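`N#CC[C:4]#[N+:9][S-:6].C[CH:2]=[O:5]`

A cyanomethyl group sits on C4 and a methyl group on C2 in the scheme `N#CC[C:4]#[N+:9][S-:6].C[CH:2]=[O:5]>>C[C@H:2]1[S:6][N:9]=[C:4](CC#N)[O:5]1`. The step drawn here, read from left to right, is a 1,3-dipolar cycloaddition of a nitrile sulfide to a carbonyl group. Two molecules stand on the left. The nitrile sulfide `N#CC[C:4]#[N+:9][S-:6]` has C4 triply bonded to N9 and S6 bonded to N9; N9 carries the formal plus charge and S6 the formal minus charge. Acetaldehyde, `C[CH:2]=[O:5]`, has O5 double-bonded to C2. One molecule stands on the right: `C[C@@H:2]1[O:5][C:4](CC#N)=[N:9][S:6]1`, a five-membered ring with no formal charges. Two bonds form: C4-O5 joins the carbon of the nitrile sulfide to the carbonyl oxygen, and S6-C2 joins the sulfur to the carbonyl carbon. O5-C2 drops to a single bond, and C4-N9 is drawn triple on the left and double on the right. C2 is a stereocentre in the product as drawn. Throughout this class two molecules become one; both reaction energies are taken between the separate, relaxed molecules of the two sides, the reactant side's energy being taken off the product side's; geometries, harmonic frequencies and energies are all computed at B3LYP-D3(BJ)/def2-SVP in the gas phase. This step has an electronic reaction energy of -39.6 kcal/mol; with zero-point energy it stands at -35.2 kcal/mol: a correction of +4.4 kcal/mol. The correction is a change in zero-point energy, the energy that every vibration keeps even at absolute zero: where two molecules join, part of their translation and rotation turns into new vibrations, which add to the product side's zero-point energy. Leaving the class aside and counting all 22,029 computed steps in which two molecules become one, none larger than 28 non-hydrogen atoms, around a median of +4.5 kcal/mol, four in five of the corrections lie from +3.4 kcal/mol to +5.6 kcal/mol; for a similar step of a class not counted here: add 4.5 kcal/mol to its electronic reaction energy; margin 1.1 kcal/mol. That margin comes from the classes counted, most of them cycloadditions, and holds less often outside them. For the 63 steps counted in this class alone the correction has a median of +3.7 kcal/mol and spans +3.1 kcal/mol to +4.6 kcal/mol in four cases of five; the step told here stands inside that range. To estimate the reaction energy with zero-point energy of a further step of this class, add 3.7 kcal/mol to its electronic reaction energy and allow 0.9 kcal/mol, as far as that range reaches from the median; what the margin covers is the correction's spread, not the error of a reaction energy. On this step, by the count of molecules alone, -39.6 kcal/mol plus 4.5 kcal/mol gives -35.1 kcal/mol, 0.1 kcal/mol from the computed -35.2 kcal/mol: inside the count's margin of 1.1 kcal/mol. The class's rule yields -39.6 kcal/mol plus 3.7 kcal/mol, that is -35.9 kcal/mol, and leaves 0.7 kcal/mol to the computed -35.2 kcal/mol: inside the class's margin of 0.9 kcal/mol; on this step the rule by the count of molecules is the closer of the two. With the geometries unchanged, a better level, ωB97M-V/def2-TZVP, gives this step an electronic reaction energy of -47.5 kcal/mol.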